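What has to be made and broken when `Fc1ccccc1[N+:3]([CH-:2][CH:9]=[CH2:5])=[CH2:6]>>Fc1ccccc1[N:3]1[CH:2]=[CH:9][CH2:5][CH2:6]1` runs from left to right?

Take it bond by bond. One new bond, C6-C5, has to form. The other three changes are changes of order: N3-C6 drops to a single bond, C9-C5 drops to a single bond, and C2-C9 rises to a double bond. As drawn, from left to right, this step is a 1,5-electrocyclisation of a C-vinyl azomethine ylide.

Now read the reactant atom by atom. N3 carries the formal positive charge and has three partners: the aryl ring, C2 and C6. The aryl ring is a benzene ring with a fluorine on the carbon next to the one bonded to N3. N3 is double-bonded to C6, a methylene end with two hydrogens. C2 carries the formal negative charge and one hydrogen, and it is bonded to N3 and to C9. C9 bears one hydrogen and is double-bonded to C5, the other methylene end. The reacting atoms therefore make an open chain: C6, N3, C2, C9, C5, with a methylene end at each terminus. The aryl ring stands on N3, outside that chain, and the fluorine stands on the aryl ring.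

The product is neutral and holds a new five-membered ring of N3, C2, C9, C5 and C6, closed by C6-C5. In that ring the new double bond joins C2 and C9, which bear one hydrogen each, C5 and C6 are methylene groups, and N3 is a neutral ring nitrogen bearing the aryl ring.

On geometries from B3LYP-D3(BJ)/def2-SVP throughout: electronic energies in the gas phase, with barriers from the reactant at its lowest located minimum. This step's barrier reads 9.1 kcal/mol at M06-2X/def2-TZVP and 8.1 kcal/mol at ωB97M-V/def2-TZVP, a move by -1.0 kcal/mol. That move has a median of -1.6 kcal/mol in its class (93 steps computed alike) and runs from -2.4 kcal/mol to -1.4 kcal/mol in eight of ten: this step lies over the upper end of that span. Add the class's median to a barrier at M06-2X/def2-TZVP: in eight of ten or more of these steps the sum lay within 0.8 kcal/mol of the barrier at ωB97M-V/def2-TZVP; on a next step of the class allow for as much. For this step the sum is 7.5 kcal/mol and the barrier at ωB97M-V/def2-TZVP 8.1 kcal/mol: 0.6 kcal/mol apart, within the allowance; the allowance is the longer of the span's two sides, so a step beyond the span's nearer end can still lie within the allowance; taken as it is, the barrier at M06-2X/def2-TZVP misses that at ωB97M-V/def2-TZVP by 1.0 kcal/mol; this step is one of the 93 steps counted.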